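Which bonds have to be made and broken in `C[CH:1]=[C:2]=O.O=[C:8]=[CH:9]C(F)(F)F>>C[C@H:1]1[C:2](=O)[C@H:9](C(F)(F)F)[C:8]1=O`, and what does a reaction energy for this step come to?

The step drawn here, read from left to right, is a [2+2] cycloaddition of two ketenes to a cyclobutane-1,3-dione.

Two bonds have to be made, C1-C8 and C2-C9, each between a carbon of one ketene and a carbon of the other. No single bond has to break. What goes is one of the two links in each of two carbon-carbon double bonds: C1-C2 drops to a single bond, and C9-C8 drops to a single bond.

Two molecules stand on the left. The ketene `C[CH:1]=[C:2]=O` has a methyl group on C1, and C2 is its carbonyl carbon. The ketene `O=[C:8]=[CH:9]C(F)(F)F` has a trifluoromethyl group on C9, and C8 is its carbonyl carbon. Each of C1 and C9 also carries one hydrogen. The new bond C1-C8 joins the methyl-bearing carbon to the carbonyl carbon of the partner, and the new bond C2-C9 joins the trifluoromethyl-bearing carbon to the carbonyl carbon of the partner.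

One molecule stands on the right: `C[C@H:1]1[C:2](=O)[C@H:9](C(F)(F)F)[C:8]1=O`, a four-membered ring of carbon atoms with two ketone groups. The drawing specifies a configuration at C1 and at C9, which are stereocentres in the product and are none in the ketenes.

Each reaction energy is the difference between the separate, relaxed molecules of the two sides: what the product side has, less what the reactant side has; the class is one in which two molecules become one; the geometries, the harmonic frequencies and the energies all come from one level, B3LYP-D3(BJ)/def2-SVP in the gas phase; 298.15 K, every species an ideal gas at 1 atm. For this step the calculation gives a reaction energy of -27.7 kcal/mol in electronic energy and of -11.3 kcal/mol in free energy: its correction is +16.4 kcal/mol. Two molecules end as one, so free motion has turned into vibration: the entropy term alone comes to +13.8 kcal/mol; the rest of the correction, +2.6 kcal/mol, is zero-point energy and thermal enthalpy. For the 22,021 computed steps of whatever class in which two molecules become one, the largest with 28 non-hydrogen atoms, the median of the corrections is +18.1 kcal/mol and four in five fall between +16.1 kcal/mol and +19.7 kcal/mol; for a step whose class is not counted, that gives: electronic reaction energy plus 18.1 kcal/mol, margin 2.0 kcal/mol. The margin is too narrow for some kinds of joining, though, whose correction is only about 15 kcal/mol. The 52 steps counted for this class have their median correction at +16.6 kcal/mol, and four in five of the corrections lie between +15.8 kcal/mol and +17.3 kcal/mol; the step told here stands inside that range. The class's rule gives a further step's reaction energy in free energy as its electronic reaction energy plus 16.6 kcal/mol, give or take 0.8 kcal/mol, as far as that range reaches from the median; a margin here is on the correction alone, not on the reaction energy's own accuracy. The coarser rule, worked on this step, gives -9.6 kcal/mol where the calculation has -11.3 kcal/mol: 1.7 kcal/mol apart, inside the coarser rule's margin of 2.0 kcal/mol. Worked with the class's median, -27.7 kcal/mol plus 16.6 kcal/mol comes to -11.1 kcal/mol, 0.2 kcal/mol from the computed -11.3 kcal/mol, inside the class's margin of 0.8 kcal/mol; here the class's rule comes nearer.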